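On seeing `CC[C:8](C)([OH:5])[NH:7][C:6](C)=O` beside its products `C[C:6](=O)[OH:5]` and `[H]/[N:7]=[C:8](\C)CC`, the forecaster pictured a closed loop in which every heavy-atom change would happen in one motion. The drawn structures say this much: O5 sits on C8 as a hydroxyl group, C8 is bonded to N7, and N7 is bonded to the carbonyl carbon C6. C6-O5 forms. N7-C6 breaks. C8-O5 breaks. No hydrogen changes its partner.

What would such a loop cost? The forecaster reasoned that the lone pair on O5 would have to reach an amide carbon that nitrogen conjugation should make reluctant. It reasoned that the approach would come at a sharp angle. The forecaster thought that the conjugation of the amide would have to be given up in the same motion as the carbon-oxygen bond at C8. Some relief was expected from the growing carbon-nitrogen double bond and from the alkyl groups on C8. The barrier should then be high, in the forecaster's view.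

What would the lengths be? The forecaster expected the new bond from O5 to the carbonyl carbon to be advanced yet still long. The amide bond should be stretched only moderately, since the forecaster thought that breaking would trail forming. With making and breaking roughly in balance, the forecaster guessed a central transition state.

Now the sceptic's questions, one at a time. What is the geometry of the saddle point? In the calculation the reacting atoms O5, C8, N7 and C6 form a ring of four atoms, and the path has a single stage. How close has O5 come to C6? The optimised structure has C6-O5 measuring 1.70 Å at the transition state, against C6-O5 measuring 1.35 Å at the product end of the path. On that distance, the blind forecast of 1.85 Å for C6-O5 at the transition state is 0.15 Å longer than the calculated value and counts as a hit. How much has the amide bond given? It starts as N7-C6 measuring 1.38 Å at the reactant end of the path and the saddle point shows N7-C6 measuring 1.66 Å at the transition state. The forecast of 1.65 Å for N7-C6 is 0.01 Å shorter than the calculated value and counts as a hit. The third bond has to be known too: the calculation finds C8-O5 measuring 1.42 Å at the reactant end of the path and then C8-O5 measuring 2.00 Å at the transition state.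

Lengths alone do not say how much bonding is left, and a measure must be named: bond orders are Wiberg bond orders in the IAO basis and charges are IAO charges, at B3LYP-D3(BJ)/def2-SVP. By that measure the ring contains C6-O5 with a bond order of 0.55 at the transition state, N7-C6 with a bond order of 0.65 and C8-O5 with a bond order of 0.32, while its fourth side is C8-N7 with a bond order of 1.36. How far along is each change? C6-O5 stands at 51% of its change in bond order, N7-C6 stands at 45% of its change in bond order, and C8-O5 stands at 66% of its change in bond order. The three forming and breaking bonds have made 54% of their change in bond order on average. Regarding the place of the saddle point on the path, the blind forecast that the transition state would be central holds: this is a central transition state.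

What remains is the height, and a height needs a convention: what follows is electronic energy at M06-2X/def2-TZVP on geometries from B3LYP-D3(BJ)/def2-SVP in the gas phase wherever nothing else is named, with each barrier counted from the minimum at the reactant end of the path. The two ends of the path are separated by a reaction energy of 8.0 kcal/mol in electronic energy between the minima at the two ends of the path at M06-2X/def2-TZVP//B3LYP-D3(BJ)/def2-SVP in the gas phase. The climb to the four-atom ring comes out as a barrier in electronic energy above the minimum at the reactant end of the path at M06-2X/def2-TZVP//B3LYP-D3(BJ)/def2-SVP in the gas phase that comes to 60.2 kcal/mol. For the height, the blind forecast of 48.0 kcal/mol for the barrier in electronic energy above the minimum at the reactant end of the path at M06-2X/def2-TZVP//B3LYP-D3(BJ)/def2-SVP in the gas phase lies 12.2 kcal/mol under the calculated value.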